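The step under discussion is drawn as `C/[CH:9]=[CH:8]\Cl.C1CC1[C:3](=[O:7])[O:4][OH:6]>>C[C@@H:9]1[C@H:8](Cl)[O:6]1.C1CC1[C:3]([OH:7])=[O:4]`. Each alkene carbon carries one group besides its hydrogen: chlorine stands on C8 and a methyl group on C9. On the other partner, a cyclopropyl ring stands on C3, the carbon that bears O7 as a carbonyl oxygen and O4 as the inner oxygen of the peroxide chain; O6 is the outer oxygen, and it carries H6. As drawn, from left to right, this step is an epoxidation of an alkene by a peracid (the Prilezhaev reaction).

The drawn structures fix the bookkeeping. C9-O6 and C8-O6 form, and the product `C[C@H:9]1[O:6][C@H:8]1Cl` contains a three-membered ring with one oxygen in it. O6-O4 breaks, and O6-H6 breaks while H6-O7 forms. C9-C8 drops to a single bond, C3-O7 drops to a single bond, and O4-C3 rises to a double bond, which leaves the acid `O=C(O)C1CC1`.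

The saddle point and the minima on both sides were optimised at B3LYP-D3(BJ)/def2-SVP, and every other level here is a single point on those geometries. Two questions stand open. How high is the barrier for this oxygen transfer, and how far does that number differ from level to level? For the energies, energies are given in electronic energy at B3LYP-D3(BJ)/def2-SVP in the gas phase and a barrier is counted from the separated molecules, unless something else is named.

The geometry's own level places the saddle point at a barrier of 14.2 kcal/mol in electronic energy above the separated molecules at B3LYP-D3(BJ)/def2-SVP in the gas phase. For the reaction as a whole, the calculation returns a -48.9 kcal/mol reaction energy in electronic energy between the separate, relaxed molecules of the two sides at B3LYP-D3(BJ)/def2-SVP in the gas phase.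

The next level keeps the functional and changes the basis set. This single point yields a barrier of 16.4 kcal/mol in electronic energy above the separated molecules at B3LYP-D3(BJ)/def2-TZVP//B3LYP-D3(BJ)/def2-SVP in the gas phase, and for the overall reaction a -46.3 kcal/mol reaction energy in electronic energy between the separate, relaxed molecules of the two sides at B3LYP-D3(BJ)/def2-TZVP//B3LYP-D3(BJ)/def2-SVP in the gas phase. Set against the geometry's own level, from B3LYP-D3(BJ)/def2-SVP to B3LYP-D3(BJ)/def2-TZVP//B3LYP-D3(BJ)/def2-SVP the barrier, counted from the separated molecules, rises by 2.2 kcal/mol; both barriers are in electronic energy in the gas phase.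

A further single point keeps this basis set and changes the functional. Here the calculation arrives at a barrier of 30.7 kcal/mol in electronic energy above the separated molecules at M06-2X/def2-TZVP//B3LYP-D3(BJ)/def2-SVP in the gas phase, with a -53.4 kcal/mol reaction energy in electronic energy between the separate, relaxed molecules of the two sides at M06-2X/def2-TZVP//B3LYP-D3(BJ)/def2-SVP in the gas phase. Measured in the same way, from B3LYP-D3(BJ)/def2-SVP to M06-2X/def2-TZVP//B3LYP-D3(BJ)/def2-SVP the barrier, counted from the separated molecules, rises by 16.5 kcal/mol; both barriers are in electronic energy in the gas phase.

The remaining level changes the functional again and returns to the basis set of the optimisation. On the same structures it yields a barrier of 25.1 kcal/mol in electronic energy above the separated molecules at ωB97X-D/def2-SVP//B3LYP-D3(BJ)/def2-SVP in the gas phase, with a -54.4 kcal/mol reaction energy in electronic energy between the separate, relaxed molecules of the two sides at ωB97X-D/def2-SVP//B3LYP-D3(BJ)/def2-SVP in the gas phase. Against the starting level, from B3LYP-D3(BJ)/def2-SVP to ωB97X-D/def2-SVP//B3LYP-D3(BJ)/def2-SVP the barrier, counted from the separated molecules, rises by 10.9 kcal/mol; both barriers are in electronic energy in the gas phase. Outside that comparison, ωB97M-V/def2-TZVP, which benchmarks usually find more accurate, gives this step a barrier of 27.0 kcal/mol on the same geometries. ωB97M-V/def2-TZVP also gives this step a reaction energy of -50.8 kcal/mol, though there it is not clearly the better level.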